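We begin with what the forecaster has in front of it: the two structures, the bonds that change and the question asked, with no number of the calculation. We put the step on the board: `c12c(cccc2)c(S(=O)(N2CCCC[C@@H]2CC[N:5]2CCC(CC2)C)=O)ccc1.[CH2:2](C=C)[Br:9]>>C=C[CH2:2][N@+:5]1(CC[C@H]2CCCCN2S(=O)(=O)c2cccc3ccccc23)CC[C@H](C)CC1.[Br-:9]`.

The drawing shows a displacement of halide from an alkyl halide by a tertiary amine.

Let us read the left side. N5 is a ring atom of a six-membered ring that carries a methyl group, and its third substituent is a two-carbon chain. That chain ends at a second six-membered ring, whose nitrogen bears a sulfonyl group with a naphthyl group on it. In the allyl bromide, C2 is the methylene carbon and carries Br9. N5-C2 forms and C2-Br9 breaks. On the right, N5 has a formal positive charge and Br9 is a bromide anion. Two neutral molecules stand on the left, two ions on the right.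

The forecaster reasoned that charge must appear between neutral partners with nothing around them to stabilise it. That alone should push the barrier up. The forecaster expected bromide to leave readily, and it thought the vinyl group next to C2 would lower the barrier. The forecaster judged that the alkyl groups on N5 and the sulfonamide portion would help with the developing charge. The full substitution at N5 should cost some energy in return. The forecaster concluded with one figure for the barrier.

The forecaster pictured a fairly late saddle point, because much charge separation would be needed for the ions to attract each other. The forecaster expected C2-Br9 to be strongly stretched, and N5-C2 should stay clearly longer than in the product. The vinyl group and the good leaving group should keep this from going to extremes.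

We turn to the calculation.

Coordinates and energies were computed with a neural network potential, OrbMol v2.

For every energy from here on, counting starts at the partners' complex, with gas-phase electronic energy, unless noted.

How high is the step? The calculation shows a barrier of 22.5 kcal/mol; the blind guess of 18.0 kcal/mol for the barrier came out 4.5 kcal/mol too low. A single starting conformer stands behind the barrier.

Now the two bonds on the board. For these, bond orders (Wiberg) and charges are those of GFN2-xTB.

The breaking bond comes up now, with C2-Br9 of length 1.97 Å in the path's first minimum. Next to it we write a bond order of 0.46 for C2-Br9 at the transition state. The same picture has C2-Br9 of length 2.57 Å at the saddle point, and the guess of 2.50 Å for C2-Br9 proved 0.07 Å too short.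

The forming bond is our other line, and the product side has N5-C2 of length 1.52 Å at the product end. Beside it stands a bond order of 0.32 for N5-C2 in the transition state. The same structure gives N5-C2 of length 2.04 Å at the saddle point. The guess of 2.10 Å for N5-C2 was 0.06 Å too long. The potential aims to copy ωB97M-V in def2-TZVPD.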